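Question: for the rearrangement `C#[C:4][O:1][C@:8]1(N)O[C:5]1(C)C>>C#[C:4][C:5](C)(C)O[C:8](N)=[O:1]`, what would a reader of the structures alone say about the saddle point and the barrier, and what does the calculation give?

The forecaster thought of a three-membered ring that opens while the alkynyl group shifts from oxygen to carbon. The drawn structures show what has to change. In the reactant `C#[C:4][O:1][C@:8]1(N)O[C:5]1(C)C`, C8 and C5 are the two carbon atoms of a ring whose third member is an oxygen atom. C8 also carries an amino group and O1, and O1 carries the alkynyl carbon C4. C5 carries two methyl groups. In the product `C#[C:4][C:5](C)(C)O[C:8](N)=[O:1]`, C5-C8 breaks, C4-O1 breaks and C5-C4 forms, and O1 is drawn with a double bond to C8. The four atoms C4, O1, C8 and C5 make up the ring of reacting atoms at the saddle point.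

The forecaster reasoned that the two methyl groups would let C5 bear positive character as the ring bond stretches. It reasoned that the ring oxygen would donate toward C5 as well. The forecaster argued that O1 and the amino group would push electron density toward C8, so that C8 should be well supported once it gives up its bond to C5. The forecaster pictured C4 leaving O1 while the lone pairs of that oxygen turn into the carbonyl group. The forecaster judged that opening the small ring and gaining a carbonyl group would make the product much more stable than the reactant. From this the forecaster concluded that the transition state would be early, with the ring bond expected to be only moderately stretched and the bond from C4 to O1 expected to be partly broken. The forecaster thought that the electronic reorganisation and the bridging of the migrating carbon would nevertheless cost something, and it guessed the barrier on those grounds.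

Now the geometry of the saddle point. The calculation gives C5-C8 at 2.01 Å and C4-O1 at 1.36 Å and C5-C4 at 2.24 Å at the transition state. For what follows on bond orders, the bond orders are of Wiberg's kind, in the IAO basis and the charges are IAO charges, at B3LYP-D3(BJ)/def2-SVP on the data set's geometries. The calculation gives a bond order of 0.27 for C5-C8 at the transition state and a bond order of 0.27 for C5-C4. For the ether bond and the ring bond side by side, the bond order of C4-O1 at the transition state, 0.97, is larger than that of C5-C8, 0.27. On how far each bond has come: C5-C8 has made 70% of its change in bond order at the transition state, and C4-O1 has made 13% of its change in bond order. For the new carbon-carbon bond, C5-C4 has made 26% of its change in bond order. Over all three, the three forming and breaking bonds have made 36% of their change in bond order on average. The charges on the two ends of the ring bond come out as -0.01 e on C5 and 0.57 e on C8.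

The energies need their convention: the level is B3LYP-D3/TZVP in the gas phase and the energies are given in electronic energy, unless something else is named; a barrier is counted from the reactant as the data set optimised it on its own. The RGD1 data set reports no path followed from this saddle point at a DFT level; it assigned the saddle point to this reaction with a trained classifier; the energies, at B3LYP-D3/TZVP, are the set's own, and the bond orders and charges are ours, at B3LYP-D3(BJ)/def2-SVP on the set's geometries. The data set lists this step in the opposite direction: the side told here as the reactant is the one that it lists as the product, and the barrier told here is counted from the data set's own energies of the saddle point and of that side. For the height of the saddle point the calculation gives a barrier in electronic energy at B3LYP-D3/TZVP in the gas phase (above the reactant as the data set optimised it on its own) that comes to 58.6 kcal/mol. Between the two sides it gives a reaction energy of -52.3 kcal/mol in electronic energy at B3LYP-D3/TZVP in the gas phase (between the molecules of the two sides, each as the data set optimised it on its own). For the back reaction it gives a reverse barrier of 110.9 kcal/mol in electronic energy at B3LYP-D3/TZVP in the gas phase (above the product as the data set optimised it on its own).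

The verdicts come item by item. On the position of the transition state: the blind forecast that the transition state would be early holds: this is an early transition state. On the ring bond: the blind forecast of 2.00 Å for C5-C8 at the transition state is 0.01 Å shorter than the calculated value and counts as a hit. On the ether bond: the forecast of 1.70 Å for C4-O1 is 0.34 Å longer than the calculated value. On the barrier: the blind forecast of 33.0 kcal/mol for the barrier in electronic energy at B3LYP-D3/TZVP in the gas phase (above the reactant as the data set optimised it on its own) lies 25.6 kcal/mol under the calculated value.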